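Here are the two cases for today, as drawn: `C[C@@H:13]1[C:7](=O)[CH2:5][NH:3]1>>C[C+:13]1[C:7]([O-])=[CH:5][NH:3]1.[H][H]` and `Oc1c[nH:6][cH:10][cH:9]1>>OC1=C[NH2+:6][C-:10]=[CH:9]1`. Call them the first reaction and the second reaction, in the order of the drawings. They share no molecule, and they differ in many respects. Read each drawing with me, atom by atom.

Start with the first reaction. What goes in? One molecule, `C[C@@H:13]1[C:7](=O)[CH2:5][NH:3]1`. It is a ring of four atoms, three carbons and one nitrogen, with a methyl group and a carbonyl group on it. Now walk round the ring with the labels. C13 carries the methyl group and the hydrogen H13. C13 is joined to the carbonyl carbon C7 on one side and to the nitrogen N3 on the other. C5 closes the ring between C7 and N3, and it carries two hydrogens, one of which is H5. N3 keeps its own hydrogen throughout. Are C13 and C5 bonded to each other? They are not; each of them is joined to both C7 and N3.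

Which bonds change? C13-H13 breaks, C5-H5 breaks, and H13-H5 forms. That makes two bonds that break and one that forms. The two hydrogens leave as a molecule of their own, `[H][H]`. What stays is `C[C+:13]1[C:7]([O-])=[CH:5][NH:3]1`. In that drawing C5-C7 rises to a double bond. The oxygen on C7 is now singly bonded and carries a formal negative charge, and C13, left with three neighbours, carries a formal positive charge. The ring of four atoms is intact, and the methyl group is untouched.

How high is the climb to the saddle point? Two conventions come before the number. The level is ωB97M-V/def2-TZVP on geometries from B3LYP-D3(BJ)/def2-SVP in the gas phase throughout; each barrier is counted from the minimum at the reactant end of the path. Zero-point and thermal terms come from the frequencies at B3LYP-D3(BJ)/def2-SVP, at 298.15 K. For the first reaction, in kcal/mol: 89.2 in electronic energy, 83.0 with zero-point energy, 83.4 as an enthalpy, 82.7 as a free energy (harmonic, 1 atm), 82.7 as a free energy (low modes after Grimme, 1 M).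

Now the second reaction. What goes in? Again one molecule, `Oc1c[nH:6][cH:10][cH:9]1`. It is a ring of five atoms, four carbons and one nitrogen, with a hydroxyl group on one of the carbons. N6 is the ring nitrogen, and it bears a hydrogen. C10 is its neighbour and bears H10. C9 comes next in the ring, and beyond C9 stands the carbon with the hydroxyl group.

Which bonds change? C10-H10 breaks and N6-H10 forms. One hydrogen moves from a carbon to the nitrogen beside it, and nothing leaves the molecule. The product is `OC1=C[NH2+:6][C-:10]=[CH:9]1`. N6 now bears two hydrogens and a formal positive charge; C10 bears no hydrogen and a formal negative charge. The hydroxyl group stays where it was, and the ring of five atoms is intact. What is the shape of the transition state? Three of the four named atoms, N6, C10 and H10, form a ring there, and a bond that changes only in its computed order lies outside it. And the height of the climb?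

From electronic energy to free energy, the second reaction's barrier in kcal/mol reads 84.4, 81.1 (zero-point energy added), 80.9 (enthalpy), 81.3 (free energy, harmonic, 1 atm), 81.3 (free energy, low modes after Grimme, 1 M).

Set the two drawings side by side. Where are they alike? Each starts from one ring molecule with a nitrogen in the ring that bears a hydrogen, and with an oxygen group on a ring carbon. Each ends in a drawing with one formal positive and one formal negative charge. Where are they unlike? The rings have four and five atoms. The oxygen group is a carbonyl in one and a hydroxyl in the other, and only one molecule has a methyl group. The charges end on a carbon and an oxygen in one drawing, on a nitrogen and a carbon in the other. In one drawing two hydrogens leave the ring bonded to each other; in the other drawing a single hydrogen shifts to a neighbouring atom. On the count of molecules, the first reaction's one reactant molecule ends as two molecules, the second reaction's stays one; in both a hydrogen is among the atoms whose bonds form or break.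

What does zero-point energy do to each barrier? In the calculation, zero-point energy shifts the first reaction's barrier by -6.2 kcal/mol and the second reaction's by -3.3 kcal/mol; 2.9 kcal/mol lies between the two steps, and the lower one is the first reaction's. And the step that comes after the enthalpy? Here from enthalpy to free energy (harmonic, 1 atm) the second reaction's barrier shifts by +0.4 kcal/mol and the first reaction's by -0.7 kcal/mol; 1.1 kcal/mol lies between the two steps, and the higher one is the second reaction's. Next come the two zero-point steps among other computed reactions. Among the 1,588 computed reactions in which one molecule ends as more the zero-point step has a median of -4.2 kcal/mol and its first and last tenth at -6.1 kcal/mol and -2.3 kcal/mol: the first reaction's, -6.2 kcal/mol, lies below the first. The second reaction's zero-point step, -3.3 kcal/mol, lies between the first and the last tenth of the 5,363 computed reactions in which one molecule stays one: median -2.2 kcal/mol, first and last tenth -3.9 kcal/mol and -0.9 kcal/mol. What of the change of standard state?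

From 1 atm to 1 M neither free-energy barrier moves: in each reaction one species becomes one saddle point.

Next come the two barriers side by side. The calculation finds that in electronic energy the first reaction's barrier is the higher by 4.8 kcal/mol, in free energy (low modes after Grimme, 1 M) by 1.4 kcal/mol: the gap has shrunk by 3.4 kcal/mol. Here, too, the zero-point step is the lower for the reaction whose molecule ends as more, as in 73 of 100 pairs of this kind.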